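Note to self on one step, drawn as `c1cc(Cn2c(C)[c:9](c(=S)cc2)[O-:4])ccc1.[CH2:7]([Br:5])C=C>>c1cc(Cn2c(C)[c:9](c(=S)cc2)[O:4][CH2:7]C=C)ccc1.[Br-:5]`.

O4 carries the formal negative charge and sits on the ring carbon C9. The substrate's ring has six atoms, one of them a nitrogen that bears a benzyl group. C9 has two ring neighbours: one bears a methyl group, the other a doubly bonded sulfur. In the allyl bromide, C7 is a methylene carbon bonded to Br5 and to a vinyl group. Two bonds change as drawn: O4-C7 forms and C7-Br5 breaks. The bromine ends up as bromide. The step is a substitution of halide by an aryloxide.

Before any numbers, the reasoning from the structures alone. The forecaster reasoned that the negative charge on O4 would spread into the ring and onto the sulfur, but it was mistaken about the sulfur, which is cross-conjugated: resonance carries that charge to the methyl-bearing carbon instead. It reasoned that this softened oxygen would be less reactive than a simple oxide and would raise the barrier. The forecaster expected the vinyl group to stabilize the transition state. Bromide should be a very good leaving group, and that should work against the softened oxygen too. The forecaster reasoned that a stabilized anion would make the step less exothermic than a hard oxide would. It expected a fairly central transition state with the forming carbon-oxygen bond long.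

Now the geometry. The calculation returns C7-Br5 of length 1.98 Å at the path's start and O4-C7 measuring 1.45 Å at the path's product end. Between those two pictures we get O4-C7 at 2.08 Å and C7-Br5 at 2.46 Å at the saddle point. For the forming bond, the guess of 2.00 Å for O4-C7 proved 0.08 Å too short. The guess of 2.32 Å for C7-Br5 ended up 0.14 Å too short. Across the reacting carbon there is an angle O4-C7-Br5 of 165° at the saddle.

Next, how much bonding is there at the transition state? Wiberg bond orders and charges come from GFN2-xTB. The two reacting bonds come out with an O4-C7 bond order of 0.26 at the saddle and a C7-Br5 bond order of 0.47. The link from O4 back to the ring has a C9-O4 bond order of 1.35.

Which partner gives electrons? The substrate has given up charge at the saddle point, and the allyl bromide has taken up charge at the saddle point.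

Last question: how high is the step? Counting starts at the complex of both partners, with gas-phase electronic energy, unless said otherwise. The energies and structures rest on OrbMol v2, which is a neural network potential. The climb comes out as a barrier of 11.6 kcal/mol. The blind guess of 13.0 kcal/mol for the barrier was 1.4 kcal/mol too high. A single starting conformer lies behind the barrier. The potential stands in for ωB97M-V/def2-TZVPD.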